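Question: for the step below, how high is the barrier, and what does that one word stand for once several numbers can be quoted for a single saddle point?

The ring of five atoms in which the bonds change comes straight from the reaction as drawn, `CC[N:7]=[N+:6]=[N-:5].Fc1cccc([C:8]#[CH:2])c1>>CC[n:7]1[n:6][n:5][cH:2][c:8]1-c1cccc(F)c1`. Three of its atoms, N7, N6 and N5, are the nitrogen chain of `CC[N:7]=[N+:6]=[N-:5]`, with the ethyl group on N7. The other two, C8 and C2, are the carbons of the triple bond of `[CH:2]#[C:8]c1cccc(F)c1`, with the fluorophenyl ring on C8 and a hydrogen on C2. Two bonds form: N7-C8 and N5-C2. They join the two ends of the nitrogen chain to the two carbons, and the ring closes. The plus charge on N6 and the minus charge on N5 are drawn in the reactant and are absent from the product.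

As drawn, from left to right, this step is a 1,3-dipolar cycloaddition of an azide to an alkyne.

Three things are open. How high is the saddle point above the starting molecules? How far does that number move when the same structures are given another energy method or a continuum medium? And where does the step end?

A barrier needs its terms spelled out: the level is ωB97M-V/def2-TZVP//B3LYP-D3(BJ)/def2-SVP in the gas phase, the energies are given in electronic energy and a barrier is counted from the separated molecules, unless something else is named. For this saddle point the calculation gives an 18.0 kcal/mol barrier at ωB97M-V/def2-TZVP//B3LYP-D3(BJ)/def2-SVP in the gas phase, in electronic energy, above the separated molecules.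

That value is one correct answer among several, and the structures behind it can carry other energy methods. Set side by side, the barrier in electronic energy above the separated molecules in the gas phase, always with the saddle point and the minima on both sides as optimised at B3LYP-D3(BJ)/def2-SVP, comes to 12.5 kcal/mol at B3LYP-D3(BJ)/def2-SVP, 18.9 kcal/mol at B3LYP/6-31G(d), 16.4 kcal/mol at B3LYP-D3(BJ)/def2-TZVP, 12.2 kcal/mol at PBE0-D3(BJ)/def2-SVP and 18.0 kcal/mol at ωB97M-V/def2-TZVP.

Each of these values can also be set against the level at which the structures were optimised. Going from B3LYP-D3(BJ)/def2-SVP to B3LYP/6-31G(d)//B3LYP-D3(BJ)/def2-SVP, in electronic energy in the gas phase, raises the barrier, counted from the separated molecules, by 6.4 kcal/mol. Likewise, going from B3LYP-D3(BJ)/def2-SVP to B3LYP-D3(BJ)/def2-TZVP//B3LYP-D3(BJ)/def2-SVP, in electronic energy in the gas phase, raises the barrier, counted from the separated molecules, by 3.9 kcal/mol. In the third comparison, going from B3LYP-D3(BJ)/def2-SVP to PBE0-D3(BJ)/def2-SVP//B3LYP-D3(BJ)/def2-SVP, in electronic energy in the gas phase, moves the barrier, counted from the separated molecules, by 0.3 kcal/mol: the two values count as about the same.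

Last comes the medium, and here each of two solvents appears in two continuum models. Going from the gas phase to a conductor-like polarizable continuum model of acetonitrile at B3LYP-D3(BJ)/def2-SVP, in electronic energy, raises the barrier, counted from the separated molecules, by 2.2 kcal/mol, and going from the gas phase to the SMD (solvation model based on density) continuum model of acetonitrile at B3LYP-D3(BJ)/def2-SVP, in electronic energy, raises the barrier, counted from the separated molecules, by 1.4 kcal/mol. For the second solvent, going from the gas phase to a conductor-like polarizable continuum model of toluene at B3LYP-D3(BJ)/def2-SVP, in electronic energy, raises the barrier, counted from the separated molecules, by 1.3 kcal/mol, and going from the gas phase to the SMD (solvation model based on density) continuum model of toluene at B3LYP-D3(BJ)/def2-SVP, in electronic energy, moves the barrier, counted from the separated molecules, by 0.4 kcal/mol: the two values count as about the same.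

What remains is the end of the path, the ring `CCn1nncc1-c1cccc(F)c1`. The step shows a -67.3 kcal/mol reaction energy at B3LYP-D3(BJ)/def2-SVP in the gas phase, in electronic energy, between the minima at the two ends of the path. The path ends with a -69.9 kcal/mol reaction energy at ωB97M-V/def2-TZVP//B3LYP-D3(BJ)/def2-SVP in the gas phase, in electronic energy, between the minima at the two ends of the path.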